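On seeing `[CH2:6]=[S+:9][O-:7].CO/[CH:2]=[CH:1]/C=O>>CO[C@@H:2]1[O:7][S:9][CH2:6][C@H:1]1C=O`, the forecaster thought of the sulfine as a three-atom dipole and of the alkene double bond as its two-atom partner.

As drawn, from left to right, this step is a 1,3-dipolar cycloaddition of a sulfine (a thiocarbonyl oxide) to an alkene.

Partner A is `[CH2:6]=[S+:9][O-:7]`, which bears C6, O7 and S9, and partner B is `CO/[CH:2]=[CH:1]/C=O`, which bears C1 and C2.

Reading the drawing comes before anything else in these notes. In partner A, S9 carries the formal positive charge and O7 the formal negative one. In partner B, the methoxy group stands on C2 and the formyl group on C1. Two bonds form, C6-C1 and O7-C2. C6-S9 is drawn double and drops to a single bond in the product, and C1-C2 drops to a single bond as well. The drawn product has a five-membered ring made of C1, C2, O7, S9 and C6, and it has lost the formal charges of the dipole. The path studied here is the exo one, with the s-trans form of the formyl group.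

Then the forecaster's line of thought. The forecaster reasoned that the methoxy group would donate into the double bond and that the formyl group would withdraw from it. It concluded that C1 should be the electron-rich carbon and that C2 should be the electron-poor one. The forecaster judged C6 to be the electrophilic end of the dipole, next to positively charged sulfur. Complementary polarities should let the two new bonds form in a reasonably balanced way. The forecaster reasoned that the methoxy oxygen would stabilise positive character developing at C2, and that the oxygen-carbon bond could stay the longer of the two. Both forming bonds should be clearly extended at the transition state, which should lie midway along the path. For the barrier, the forecaster argued that an alkene pulled both ways should react less readily than a simple electron-poor one. It also expected a cost from forming two bonds to a small dipole with loss of conjugation.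

Now the calculation, starting with the overall course of the step. Along the path the bonds change in one stage.

Geometry of the saddle point: the optimised structure has C6-C1 at 2.13 Å at the transition state. The forecast of 2.18 Å for C6-C1 is 0.05 Å longer than the calculated value and counts as a hit.

The other new contact stands at O7-C2 at 2.26 Å. The forecast of 2.38 Å for O7-C2 is 0.12 Å longer than the calculated value and counts as a hit.

For reference, the finished ring carries C6-C1 at 1.53 Å at the product end of the path and O7-C2 at 1.41 Å.

Lengths alone leave open how much bonding is there, so on to the electronic side. Charges are IAO charges and bond orders are Wiberg bond orders in the IAO basis, at B3LYP-D3(BJ)/def2-SVP. The two new contacts come with a C6-C1 bond order of 0.43 at the transition state and an O7-C2 bond order of 0.27. Around them the same structure has a C6-S9 bond order of 1.34, a C1-C2 bond order of 1.34 and an S9-O7 bond order of 1.11.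

Progress along the path, bond by bond: C6-C1 has covered 42% of the way to its product bond order, and O7-C2 has covered 26% of the way to its product bond order. On average the two forming bonds stand at 34% of their change in bond order.

The blind forecast that the transition state would be central does not hold: the transition state is early.

Then the charge on each partner: partner A has taken up 0.16 e of charge at the transition state, and partner B has given up 0.16 e of charge at the transition state.

Frontier orbitals next. The gap from the HOMO of partner B to the LUMO of partner A at B3LYP-D3(BJ)/def2-SVP, 4.4 eV, is smaller than the gap from the HOMO of partner A to the LUMO of partner B at B3LYP-D3(BJ)/def2-SVP, 5.9 eV.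

On to the energies, where energies are given in free energy (low modes after Grimme, 1 atm) at ωB97M-V/def2-TZVP//B3LYP-D3(BJ)/def2-SVP in the gas phase, unless something else is named, and a barrier is counted from the complex of the two partners.

Splitting the saddle point into its two pieces is the useful move here. The electronic distortion energy of partner A at B3LYP-D3(BJ)/def2-SVP in the gas phase, 17.5 kcal/mol, is larger than that of partner B, 10.5 kcal/mol.

The 17.5 kcal/mol of electronic energy to distort partner A, the 10.5 kcal/mol of electronic energy to distort partner B and the electronic interaction energy of -21.7 kcal/mol between them add up to the barrier of 6.3 kcal/mol in electronic energy above the separated molecules at B3LYP-D3(BJ)/def2-SVP in the gas phase.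

Across the step as a whole, the calculation has a reaction energy of -23.6 kcal/mol in free energy (low modes after Grimme, 1 atm) between the minima at the two ends of the path at ωB97M-V/def2-TZVP//B3LYP-D3(BJ)/def2-SVP in the gas phase.

For the height of the saddle point, it gives a barrier of 23.9 kcal/mol in free energy (low modes after Grimme, 1 atm) above the complex of the two partners at ωB97M-V/def2-TZVP//B3LYP-D3(BJ)/def2-SVP in the gas phase.

The blind forecast of 24.0 kcal/mol for the barrier in free energy (low modes after Grimme, 1 atm) above the complex of the two partners at ωB97M-V/def2-TZVP//B3LYP-D3(BJ)/def2-SVP in the gas phase lies 0.1 kcal/mol over the calculated value and counts as a hit.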